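`Cc1ccc([SiH2:8][C:3](C)=[O:2])cc1`

Which bonds have to be made and broken among Si8, C3 and O2 in `Cc1ccc([SiH2:8][C:3](C)=[O:2])cc1>>Cc1ccc([SiH2:8][O:2][C:3]C)cc1`?

As drawn, from left to right, this step is a 1,2-shift of silicon from carbon to oxygen in an acylsilane.

Si8-O2 forms and Si8-C3 breaks. These are the one new bond and the one lost bond of the step. C3-O2 drops to a single bond. Three atoms carry all of these changes, and each of the three bonds joins two of them.

What does the molecule on the left have at these atoms? C3 is a carbonyl carbon with three neighbours: O2 through a double bond, a methyl group, and Si8. O2 has C3 as its one neighbour. Si8 has four neighbours: C3, two hydrogens and one carbon of a six-membered benzene ring.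

What lies beyond the reacting atoms? The benzene ring carries a methyl group para to silicon. This ring, its methyl group, the two hydrogens on silicon and the methyl group on C3 are drawn unchanged on both sides. No ring forms or opens in the step, and neither side of the reaction carries a formal charge.

What is new in the molecule on the right? O2 now bridges silicon and carbon, with Si8 and C3 as its two neighbours. Si8 still has four neighbours, with O2 in the place that C3 held. C3 bears O2 and its methyl group, has no hydrogen, and is drawn as a divalent carbon.

Geometries from B3LYP-D3(BJ)/def2-SVP; on them electronic energies in the gas phase, barriers from the reactant at its lowest located minimum.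

-0.2 kcal/mol: by so much this step's barrier moves from M06-2X/def2-TZVP, 27.6 kcal/mol, to ωB97M-V/def2-TZVP, 27.4 kcal/mol.

Its class, 43 steps computed alike, has a median of -0.2 kcal/mol for that change, with eight of ten from -0.5 kcal/mol to 0.0 kcal/mol: this step lies inside that span.

The class's median move, -0.2 kcal/mol, is small: what counts on a next step of this class computed alike is the allowance: the barrier at M06-2X/def2-TZVP with the median added came within 0.3 kcal/mol of the barrier at ωB97M-V/def2-TZVP in eight of ten or more of these steps.

On this step itself 27.6 kcal/mol with the median added gives 27.4 kcal/mol, 0.0 kcal/mol from the 27.4 kcal/mol at ωB97M-V/def2-TZVP: within that allowance; with nothing added the two barriers lie 0.2 kcal/mol apart; this step is one of the 43 steps counted.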